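In `CC[C:2]#[N+:9][CH2-:7].CC(C)[C:4]#[CH:8]>>CC[C:2]1=[N:9][CH2:7][CH:8]=[C:4]1C(C)C` an ethyl group sits on C2, and C2 is joined by a triple bond to the positively charged N9. N9 carries C7, a methylene end with a formal negative charge. In the other molecule an isopropyl group sits on C4, and C8, the terminal carbon of the triple bond, bears one hydrogen.

Two bonds form, C2-C4 and C7-C8. The carbon with the ethyl group meets the carbon with the isopropyl group, and the methylene end meets the terminal carbon. The atoms C2, N9, C7, C8 and C4 then make up a five-membered ring. In that ring N9 is doubly bound to C2, and C4-C8, triple as drawn on the left, stands as a double bond. The step drawn here, read from left to right, is a 1,3-dipolar cycloaddition of a nitrile ylide to an alkyne.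

The saddle point of this step and the minima on both sides were optimised at B3LYP-D3(BJ)/def2-SVP, and every other level here is a single point on those geometries. What does going to another level do to the barrier of this one saddle point? How high is that barrier at each level? And what becomes of the reaction energy?

Unless the sentence names something else, read every energy as electronic energy at B3LYP-D3(BJ)/def2-SVP in the gas phase and every barrier as measured from the separated molecules.

The levels come one functional after another. Going from B3LYP-D3(BJ)/def2-SVP to M06-2X/def2-TZVP//B3LYP-D3(BJ)/def2-SVP, in electronic energy in the gas phase, raises the barrier, counted from the separated molecules, by 3.0 kcal/mol. Next in line, going from B3LYP-D3(BJ)/def2-SVP to PBE0-D3(BJ)/def2-TZVP//B3LYP-D3(BJ)/def2-SVP, in electronic energy in the gas phase, moves the barrier, counted from the separated molecules, by 0.2 kcal/mol: the two values count as about the same. Last, going from B3LYP-D3(BJ)/def2-SVP to ωB97X-D/def2-TZVP//B3LYP-D3(BJ)/def2-SVP, in electronic energy in the gas phase, raises the barrier, counted from the separated molecules, by 3.6 kcal/mol.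

With the shifts settled, the barriers themselves come next, in the same order of levels. The barrier in electronic energy above the separated molecules in the gas phase, always with the saddle point and the minima on both sides as optimised at B3LYP-D3(BJ)/def2-SVP, comes to 5.8 kcal/mol at B3LYP-D3(BJ)/def2-SVP, 8.8 kcal/mol at M06-2X/def2-TZVP, 6.0 kcal/mol at PBE0-D3(BJ)/def2-TZVP and 9.4 kcal/mol at ωB97X-D/def2-TZVP.

What of the other end of the step, `CCC1=NCC=C1C(C)C` set against `[CH2-][N+]#CCC` and `C#CC(C)C`? The level of the geometries assigns the step a reaction energy of -92.9 kcal/mol at B3LYP-D3(BJ)/def2-SVP in the gas phase, in electronic energy, between the separate, relaxed molecules of the two sides. The first of the single points brings a reaction energy of -91.1 kcal/mol at M06-2X/def2-TZVP//B3LYP-D3(BJ)/def2-SVP in the gas phase, in electronic energy, between the separate, relaxed molecules of the two sides. The second brings a reaction energy of -98.9 kcal/mol at PBE0-D3(BJ)/def2-TZVP//B3LYP-D3(BJ)/def2-SVP in the gas phase, in electronic energy, between the separate, relaxed molecules of the two sides. The third brings a reaction energy of -95.5 kcal/mol at ωB97X-D/def2-TZVP//B3LYP-D3(BJ)/def2-SVP in the gas phase, in electronic energy, between the separate, relaxed molecules of the two sides.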